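Which bonds have to be made and broken in `C[Se@:8](=[O:5])[CH2:9][CH:1]1CCCC1>>C[Se:8][OH:5].C1CC[C:1](=[CH2:9])C1`?

The step drawn here, read from left to right, is a selenoxide syn elimination.

The H1-O5 bond has to form, and the H1-C1 and C9-Se8 bonds have to break: H1 passes from C1 to O5, and Se8 leaves C9. C1-C9 rises to a double bond, and Se8-O5 drops to a single bond. In the reactant, Se8 bears a methyl group, the doubly bonded O5 and the methylene carbon C9. C9 links Se8 to C1, a member of a cyclopentane ring, and C1 also carries H1. At the saddle point the reacting atoms H1, O5, Se8, C9 and C1 form a ring of five atoms. Of the products, methylenecyclopentane has C9 as its methylene end, and the other has Se8 bonded to the methyl group and to O5, which now bears the former H1.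

All barriers rest on electronic energies from B3LYP-D3(BJ)/def2-SVP; each barrier stands above the reactant at its lowest located minimum; the structures are the gas-phase ones throughout, and a solvent model is laid on them in single-point calculations. The barrier of this step is 18.8 kcal/mol in the gas phase, 20.3 kcal/mol in a conductor-like polarizable continuum model of toluene; that makes a shift of +1.5 kcal/mol. With 134 steps of this class counted, the shift of the barrier has +1.1 kcal/mol as its median and +0.4 kcal/mol to +1.5 kcal/mol as the span of eight in ten; this step, itself counted, lies at the upper edge of that span. If a further step of this class is in question, add 1.1 kcal/mol to its barrier in the gas phase to estimate the one in the conductor-like model of toluene; that estimate has a margin of 0.7 kcal/mol, the span's greatest distance from the median; the margin tells how well the one medium's barrier can stand in for the other's, nothing on the continuum model's accuracy; with 0.7 kcal/mol of margin on 1.1 kcal/mol, eight cases of ten share the sign of the shift, while its size runs from +0.4 kcal/mol to +1.5 kcal/mol. This step's barrier by the rule is 18.8 kcal/mol plus 1.1 kcal/mol, which is 19.9 kcal/mol, beside 20.3 kcal/mol computed in the conductor-like model of toluene, a distance of 0.4 kcal/mol, inside the margin; had nothing been added, 1.5 kcal/mol would lie between the two. With the geometries unchanged, a better level, ωB97M-V/def2-TZVP, gives this step a gas-phase barrier of 26.6 kcal/mol.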